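`CC[C:4]#[N+:8][O-:2].COC[C:1]#[CH:3]`

The four cases discussed here share one partner, `CC[C:4]#[N+:8][O-:2]`, in which C4 carries an ethyl group and is joined through N8 to O2 at the end of the chain. The other partner is in every case a terminal alkyne, with a hydrogen on C3 and the varied group on C1. The methoxymethyl member, with `COC[C:1]#[CH:3]`, serves as the example, and its reaction as drawn is `CC[C:4]#[N+:8][O-:2].COC[C:1]#[CH:3]>>CC[c:4]1[n:8][o:2][c:1](COC)[cH:3]1`.

Two bonds form in each member, C4-C3 and O2-C1, and the reacting atoms make up a ring of five atoms at the transition state. Both C3-C1 and C4-N8 are drawn as triple bonds in the reactants and lie inside the ring of the product. In the product of the example, `CC[c:4]1[cH:3][c:1](COC)[o:2][n:8]1`, O2 stands between N8 and C1, the ethyl group stays on C4, and the varied group stays on C1.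

The differences between the members sit at a single place, directly on the reacting atom C1, and C3 is its immediate neighbour. Besides the example, the alkynes are the dimethoxyboryl member's `[CH:3]#[C:1]B(OC)OC`, the methyl member's `[CH:3]#[C:1]C` and the methoxy member's `[CH:3]#[C:1]OC`. Read by the atom bonded to C1, they fall into three sets: carbon in the methoxymethyl and methyl members, boron in the dimethoxyboryl member, oxygen in the methoxy member. Read by where oxygen stands in the group, they sort differently: on C1 itself in the methoxy member, on boron in the dimethoxyboryl member, one methylene away from C1 in the methoxymethyl member, and absent from the methyl member.

What the drawings leave open is quantitative. How high is the barrier in each member? Which other quantity changes along with it from member to member: the reaction energy, the progress of the forming bonds, how evenly they form, or a charge on one of the reacting atoms?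

What follows is electronic energy at ωB97M-V/def2-TZVP on geometries from B3LYP-D3(BJ)/def2-SVP in the gas phase, with each barrier counted from the separated molecules, wherever nothing else is named. The calculation places the members in rising order of the barrier in electronic energy above the separated molecules at ωB97M-V/def2-TZVP//B3LYP-D3(BJ)/def2-SVP in the gas phase: the dimethoxyboryl member, 11.2 kcal/mol; the methoxymethyl member, 12.9 kcal/mol, and the methoxy member, 13.6 kcal/mol, about the same; the methyl member, 14.8 kcal/mol. The whole series spans a range of 3.6 kcal/mol between the lowest and the highest value of the barrier in electronic energy above the separated molecules at ωB97M-V/def2-TZVP//B3LYP-D3(BJ)/def2-SVP in the gas phase in the series.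

Take the reaction energy as the first candidate. For the complete ring closure, the members stand in rising order of the reaction energy in electronic energy between the separate, relaxed molecules of the two sides at ωB97M-V/def2-TZVP//B3LYP-D3(BJ)/def2-SVP in the gas phase: the methoxy member, -94.4 kcal/mol; the methoxymethyl member, -85.4 kcal/mol, and the methyl member, -84.7 kcal/mol, about the same; the dimethoxyboryl member, -79.9 kcal/mol.

The remaining candidates belong to the saddle point itself. Charges are IAO charges and bond orders are Wiberg bond orders in the IAO basis, at B3LYP-D3(BJ)/def2-SVP. How far have the forming bonds come there? The transition state is early in all four members. Where boron or oxygen stands on C1, the two forming bonds have made 19% of their change in bond order on average at the transition state of the dimethoxyboryl member, and the two forming bonds have made 17% of their change in bond order on average at the transition state of the methoxy member.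

How evenly do the two bonds change? The calculation arranges the members in rising order of the synchronicity at the transition state: the methoxy member, 0.68, and the dimethoxyboryl member, 0.72, about the same; the methyl member, 0.81, and the methoxymethyl member, 0.83, about the same.

That leaves the charges, and the reacting atoms can be taken one partner at a time. The partner shared by all members can be read at its two reacting ends, with -0.32 e on O2 at the transition state of the dimethoxyboryl member and 0.05 e on C4. The methoxy member has -0.39 e on O2 at the transition state of the methoxy member and 0.05 e on C4.

On the alkyne, the carbon that bears hydrogen comes next, and the members line up in rising order of the charge on C3 at the transition state: the methoxy member, -0.33 e; the methyl member, -0.27 e, and the methoxymethyl member, -0.26 e, about the same; the dimethoxyboryl member, -0.22 e. The carbon that bears the varied group is the atom where the members differ as drawn, and there they line up in rising order of the charge on C1 at the transition state: the dimethoxyboryl member, -0.11 e; the methoxymethyl member, -0.01 e; the methyl member, 0.02 e; the methoxy member, 0.19 e.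

Does the charge on C1 at the transition state go along with the barrier here?

Among the four members, in four of the five pairs that differ in both, the lower barrier in electronic energy above the separated molecules at ωB97M-V/def2-TZVP//B3LYP-D3(BJ)/def2-SVP in the gas phase goes with the more negative charge on C1 at the transition state, in the other one with the more positive.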